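Which groups sit at the reacting atoms? In the nitrile oxide `Cl[C:2]#[N+:6][O-:4]`, a chlorine atom stands on C2, C2 is triply bonded to N6, and N6 bears O4, with a formal positive charge on N6 and a formal negative charge on O4. In `C[C:9](C)=[S:5]`, two methyl groups stand on C9, which is doubly bonded to S5. Neither C2 nor C9 carries a hydrogen atom. The step as drawn is `Cl[C:2]#[N+:6][O-:4].C[C:9](C)=[S:5]>>C[C:9]1(C)[O:4][N:6]=[C:2](Cl)[S:5]1`.

As drawn, from left to right, this step is a 1,3-dipolar cycloaddition of a nitrile oxide to a thiocarbonyl group.

What stands on the product side? One molecule, `C[C:9]1(C)[O:4][N:6]=[C:2](Cl)[S:5]1`, with a ring of five atoms in the order C9, O4, N6, C2, S5, and with no formal charges.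

Which bonds are new? C2-S5 forms, and O4-C9 forms.

Which bonds are gone? No bond breaks as drawn. S5-C9 drops to a single bond, and C2-N6, triple on the left, stands double in the ring.

The energies are electronic, in the gas phase; the geometries come from B3LYP-D3(BJ)/def2-SVP and stay the same at both levels; by reaction energy is meant the difference between the separate, relaxed molecules of the two sides. This step's reaction energy reads -49.1 kcal/mol at B3LYP-D3(BJ)/def2-SVP and -57.1 kcal/mol at ωB97M-V/def2-TZVP: a shift of -8.0 kcal/mol. Among the 71 steps counted for this class, shifts run from -9.4 kcal/mol to -6.5 kcal/mol in eight cases of ten, with a median of -7.5 kcal/mol; among those counted, this step lies inside that span. For a further step of this class, take 7.5 kcal/mol off the value at B3LYP-D3(BJ)/def2-SVP, and the result estimates its reaction energy at ωB97M-V/def2-TZVP; the margin is 1.9 kcal/mol, as far as that span reaches from the median; what the margin covers is the shift's spread among the counted steps, not the error of either level. This step by the rule: -49.1 kcal/mol less 7.5 kcal/mol comes to -56.6 kcal/mol; at ωB97M-V/def2-TZVP the calculation gives -57.1 kcal/mol, a gap of 0.5 kcal/mol, inside the margin.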